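Which bonds change in `O=[C:6]=[CH:4]/[CH:1]=[C:9](/c1ccncc1)[CH:2]=[CH2:8]>>O=[C:6]1[CH2:8][CH:2]=[C:9](c2ccncc2)[CH:1]=[CH:4]1`, and how high is the barrier of this step?

C6-C8 forms, and it is the one new bond of the step. No bond breaks. The other changes are changes of order: C4-C1 rises to a double bond, and C9-C2 rises to a double bond. C6-C4 drops to a single bond, C1-C9 drops to a single bond, and C2-C8 drops to a single bond.

The drawn reactant makes these changes easy to trace. Its chain runs C6, C4, C1, C9, C2, C8. C6 carries the oxygen and is doubly bonded both to that oxygen and to C4, the cumulated unit of a ketene. C4 and C1 each carry one hydrogen and are joined by a single bond. C1 is doubly bonded to C9. C9 bears the pyridyl group, attached through the ring carbon opposite the ring nitrogen, and is singly bonded to C2. C2 carries one hydrogen and is doubly bonded to C8, a methylene end.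

The drawing fixes the arrangement at the double bond between C1 and C9: C4 and the pyridyl group stand on opposite sides, so C4 and C2 stand on the same side. The two arms of the chain therefore share one side of that bond, and C6 and C8 are their ends.

The product is a six-membered carbon ring bearing a ketone. C6 keeps its double bond to oxygen and has single bonds to C4 and C8. The ring double bonds lie between C4 and C1 and between C9 and C2. C8 keeps its two hydrogens, and C9 still bears the pyridyl group. Every hydrogen stays on its carbon, so reactant and product are isomers.

Each number in a solvent rests on single points at the gas-phase geometries, in electronic energy at B3LYP-D3(BJ)/def2-SVP, and is set against the gas phase; the barrier is counted from the minimum at the reactant end of the path; up to 0.5 kcal/mol counts as about the same.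

The calculation finds a barrier of 6.8 kcal/mol in the gas phase.

For acetonitrile, the conductor-like model lowers the barrier by 0.5 kcal/mol; SMD lowers it by 0.8 kcal/mol: the first counts as about the same as in the gas phase.

For toluene, the conductor-like model lowers the barrier by 0.3 kcal/mol; SMD lowers it by 0.5 kcal/mol: both count as about the same as in the gas phase.

Acetonitrile and toluene leave the barrier 0.2 kcal/mol apart, which counts as about the same, both in the conductor-like model.

By charge is meant the IAO charge.

The labelled atoms are the chain carbons C6, C4, C1, C9, C2 and C8 as drawn: at them C6-C8 forms, C4-C1 and C9-C2 gain double-bond character, and C6-C4, C1-C9 and C2-C8 drop to single bonds.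

At the transition state the labelled atoms bear 0.12 e less charge, signs aside, than at the reactant end of the path.

Of every 100 of the 7,221 steps computed alike whose labelled atoms bear over 0.10 e less charge, signs aside, at the transition state, acetonitrile in the conductor-like model lowers the barrier in 31, leaves it about the same in 37 and raises it in 32: this step is one of the 37 with about the same barrier; in SMD acetonitrile lowers this step's barrier.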